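`C[S:4][O:8][CH2:5][C:9]#[C:2]c1cccc(C#N)c1`

Reading this like any scheme, I begin with the groups around the atoms that matter: a methyl group on the sulfur S4, a methylene carbon C5 between O8 and the alkyne carbon C9, and an aryl ring on the other alkyne carbon, C2, with a cyano group meta to that attachment: `C[S:4][O:8][CH2:5][C:9]#[C:2]c1cccc(C#N)c1>>C[S@:4](=[O:8])[C:2](c1cccc(C#N)c1)=[C:9]=[CH2:5]`. As drawn, from left to right, this step is a [2,3]-sigmatropic rearrangement of a propargylic sulfenate to an allenyl sulfoxide.

In the starting material S4 carries two single bonds, one to its methyl group and one to O8. O8 is singly bonded to C5 as well. C5 bears two hydrogens and is singly bonded to C9, and C9 and C2 are joined by a triple bond. As drawn, S4 and C2 share no bond: three atoms, O8, C5 and C9, lie on the chain between them.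

In this step C2-S4 forms and C5-O8 breaks, one new bond and one lost, while O8 stays on S4. C9-C5 rises to a double bond and O8-S4 rises to a double bond. C2-C9, a triple bond in the reactant, is drawn as a double bond in the product. At the saddle point the reacting atoms S4, O8, C5, C9 and C2 form a ring of five atoms. The methyl group, the aryl ring and its cyano group stand outside the bonds that change.

New in the product is an allene running from C2 through C9 to C5: C2 now bears the aryl ring and the sulfur, and C5 is a methylene end. S4 now bears its methyl group, C2 and a double bond to O8, and is drawn with a defined configuration.

Barriers from the reactant at its lowest located minimum, in electronic energy, in the gas phase, on geometries optimised at B3LYP-D3(BJ)/def2-SVP. From M06-2X/def2-TZVP to ωB97M-V/def2-TZVP this step's barrier goes from 23.7 kcal/mol to 21.4 kcal/mol: by -2.3 kcal/mol. Among the 42 steps of its class computed alike the median move is -1.7 kcal/mol; between -2.4 kcal/mol and -1.3 kcal/mol lie eight of ten: this step lies inside that span. What to allow for on a next step of this class computed alike: 0.7 kcal/mol around the barrier at M06-2X/def2-TZVP with the class's median added, as in eight of ten or more of these steps. For this step too the sum came within the allowance: 22.0 kcal/mol, 0.6 kcal/mol from its barrier at ωB97M-V/def2-TZVP; without the median added the miss is 2.3 kcal/mol; this step is one of the 42 steps counted.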